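`C=[N:6][C@H:3](O)[C:5](C)(C)[OH:9]`

Let me read the drawing. C3 carries a hydrogen, a hydroxyl group and the imine nitrogen N6. N6 is double-bonded to a methylene end. C5 sits next to C3 and carries two methyl groups and the hydroxyl oxygen O9. The reaction as drawn is `C=[N:6][C@H:3](O)[C:5](C)(C)[OH:9]>>C=[N:6][C:5](C)(C)[CH:3](O)[OH:9]`. I compare the two sides. C3-N6 breaks and C5-O9 breaks. C5-N6 forms and C3-O9 forms. So N6 and O9 trade places between C3 and C5. C3 and C5 stay joined. The reacting atoms form a ring of four atoms at the transition state. That is all the drawing gives me.

Now the expectations. The forecaster thought such a double migration would be costly. It reasoned that two bonds would be half-broken at once in a poorly overlapped four-centre arrangement. It judged that neither migrating group could bridge well. It expected a barrier typical of unassisted double shifts. The forecaster expected C5-O9 to lengthen first, with the lone pair on N6 leaning toward the tertiary C5. The forecaster reasoned that the hydroxyl would drift toward C3 only once a carbon-nitrogen bridge was largely in place. C5-O9 should then change earlier than C3-O9. The forecaster concluded that the path would run in two stages through one saddle. The transition state should lie centrally, with both migrations roughly half done.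

I need my terms fixed before I go on. Barriers are counted from the minimum at the reactant end of the path; unless something else is named they are given in electronic energy, in the gas phase, at B3LYP-D3(BJ)/def2-SVP. For the bonds, the bond orders are of Wiberg's kind, in the IAO basis.

I watch C5-O9 and C3-N6, the bonds that break, along with the pairs C5-N6 and C3-O9. In the calculation, 3% into the stretch of the path in which the bonds change, the electronic energy at B3LYP-D3(BJ)/def2-SVP in the gas phase stands at 27.8 kcal/mol above the minimum at the reactant end of the path; C5-N6 is 2.48 Å long (bond order 0.01), C3-O9 is 2.33 Å long (0.03), C5-O9 is 1.49 Å long (0.91), C3-N6 is 1.78 Å long (0.80). The forecast that C5-O9 would lengthen first does not hold: here C3-N6 has already stretched further.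

Where does the transition state lie? The transition state lies at 52% of the stretch of the path in which the bonds change. For the bond orders there, the blind forecast that the transition state would be central holds: the four forming and breaking bonds have made 50% of their change in bond order at the transition state, on average: by that measure (under 40% early, over 60% late) it is central; where it lies on the way, in per cent of the stretch, is another measure.

How high is that transition state? The climb comes out as a barrier of 99.7 kcal/mol in electronic energy above the minimum at the reactant end of the path at ωB97M-V/def2-TZVP//B3LYP-D3(BJ)/def2-SVP in the gas phase. For the path itself I take a barrier of 93.8 kcal/mol in electronic energy above the minimum at the reactant end of the path at B3LYP-D3(BJ)/def2-SVP in the gas phase. The blind forecast of 52.0 kcal/mol for the barrier in electronic energy above the minimum at the reactant end of the path at B3LYP-D3(BJ)/def2-SVP in the gas phase lies 41.8 kcal/mol under the calculated value.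

I turn to C3-N6 now. Do the bonds change together or one after the other? Along the path C3-N6 changes before C5-N6. On the carbon C3, along the path C3-N6 changes before C3-O9. As to the two bonds at O9, the blind forecast that C5-O9 would change before C3-O9 along the path has the numbers leaning in its favour: they put C5-O9 ahead of C3-O9, though not by enough on every measure for a firm call. The forecast that the path would run in two stages does not hold: the path has a single stage.

Next I look at C5-N6 and C3-O9, the two bonds that form. 73% into the stretch of the path in which the bonds change, the electronic energy at B3LYP-D3(BJ)/def2-SVP in the gas phase stands at 72.4 kcal/mol above the minimum at the reactant end of the path; C5-N6 is 1.98 Å long (bond order 0.65), C3-O9 is 1.82 Å long (0.65), C5-O9 is 2.19 Å long (0.07), C3-N6 is 2.50 Å long (0.04).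

The point at 73% of that stretch is not the path's end: its energy stands 69.7 kcal/mol above the minimum at the product end of the path. Then comes a reaction energy in electronic energy between the minima at the two ends of the path at B3LYP-D3(BJ)/def2-SVP in the gas phase that comes to 2.7 kcal/mol.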